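Only the drawn structures stood before the forecaster, with the list of changing bonds, the level, the medium and the question put; no number of the calculation was in view. The reaction as drawn is `C[C:4](=[C:1](C)C)/[C:2](O)=[C:3](\C)N>>C[C:4]1=[C:2](O)[C:3](C)(N)[C:1]1(C)C`. The open chain is a diene: C1 is double-bonded to C4, C4 is singly bonded to C2, and C2 is double-bonded to C3. C1 bears two methyl groups and C4 bears one. C2 bears the hydroxyl group, and C3 bears a methyl group and the amino group. C3-C1 is the one new bond, and it closes a ring of four carbons in the drawn product. C2-C4 rises to a double bond, while C2-C3 and C4-C1 each drop to a single bond.

The forecaster reasoned that the amino group on C3 would raise the occupied orbitals of the diene. It reasoned that the two donor groups would ease the electronic reorganisation somewhat. The forecaster argued that the four-membered ring and its two adjacent fully substituted carbons would place the closed form above the open diene. A transition state resembling the closed form more than the open one was therefore expected, and the forecaster concluded that it would be late. The forecaster expected a barrier a bit below that of a plain diene. It reasoned that the late character should pull the forming bond a little shorter than usual for such a closure.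

For the energies that now enter, energies are given in electronic energy at ωB97M-V/def2-TZVP//B3LYP-D3(BJ)/def2-SVP in the gas phase, unless something else is named, and a barrier is counted from the minimum at the reactant end of the path. In the calculation, the path runs in one stage. For the height of the climb, keeping the structures of the saddle point and of the minima on both sides as B3LYP-D3(BJ)/def2-SVP gave them, the barrier in electronic energy above the minimum at the reactant end of the path in the gas phase is 35.8 kcal/mol at B3LYP-D3(BJ)/def2-SVP, 38.6 kcal/mol at M06-2X/def2-TZVP and 37.7 kcal/mol at ωB97M-V/def2-TZVP. The blind forecast of 39.0 kcal/mol for the barrier in electronic energy above the minimum at the reactant end of the path at ωB97M-V/def2-TZVP//B3LYP-D3(BJ)/def2-SVP in the gas phase lies 1.3 kcal/mol over the calculated value and counts as a hit. The energy balance of the whole step comes to a reaction energy of 5.0 kcal/mol in electronic energy between the minima at the two ends of the path at ωB97M-V/def2-TZVP//B3LYP-D3(BJ)/def2-SVP in the gas phase.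

The next question concerns the distance between the two carbons that become bonded. The optimised structures have C3-C1 at 1.62 Å at the product end of the path and C3-C1 at 2.27 Å at the transition state. For this distance, the forecast of 2.15 Å for C3-C1 is 0.12 Å shorter than the calculated value and counts as a hit.

What remains is the electronic character of the saddle point and the state of each bond there. For these quantities, bond orders are Wiberg bond orders in the IAO basis and charges are IAO charges, at B3LYP-D3(BJ)/def2-SVP. One atom of the new bond carries -0.01 e on C3 at the reactant end of the path, set beside 0.08 e on C3 at the transition state. Its partner carries 0.02 e on C1 at the reactant end of the path, set beside 0.00 e on C1 at the transition state. Among the four bonds in the ring, the calculation has C3-C1 with a bond order of 0.41 and C2-C3 with a bond order of 1.22. The other two are C2-C4 with a bond order of 1.49 and C4-C1 with a bond order of 1.27. Measured on the new bond, C3-C1 stands at 44% of its change in bond order. Turning to the overall character of this structure, the blind forecast that the transition state would be late does not hold: this is a central transition state.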